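`c1cc([C:1](c2ccoc2)=[CH:3][CH2:4][N:7]=[N+:9]=[N-:2])co1`

Two furan rings sit on C1, which is drawn with a double bond to C3. Next to C3 stands C4, a methylene carbon that carries the azide chain of N7, N9 and N2, with N7 bonded to C4 and N2 at the free end. The step as drawn is `c1cc([C:1](c2ccoc2)=[CH:3][CH2:4][N:7]=[N+:9]=[N-:2])co1>>c1cc([C:1](c2ccoc2)([N:2]=[N+:9]=[N-:7])[CH:3]=[CH2:4])co1`. On the right-hand side, N2 is bonded to C1, which still holds both furan rings, and N7 has become the free end of the chain.

Which bonds must change? N2-C1 forms and N7-C4 breaks. C4-C3 rises to a double bond, and C3-C1 drops to a single bond. The step drawn here, read from left to right, is a [3,3]-sigmatropic shift of an allylic azide (Winstein rearrangement).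

Where do the structures come from? The saddle point and the minima on both sides were optimised at B3LYP-D3(BJ)/def2-SVP, and every other level named below is a single point on those geometries.

How high does the saddle point stand above the reactant, and what separates the two ends of the step? Barriers are counted from the reactant at its lowest located minimum; unless something else is named they are given in electronic energy, in the gas phase, at B3LYP-D3(BJ)/def2-SVP. At the level of the optimisation, the calculation arrives at a 27.1 kcal/mol barrier in electronic energy above the reactant at its lowest located minimum at B3LYP-D3(BJ)/def2-SVP in the gas phase. Between the two ends of the step lies an 8.3 kcal/mol reaction energy in electronic energy between the reactant and the product, each at its lowest located minimum at B3LYP-D3(BJ)/def2-SVP in the gas phase.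

What does M06-2X/6-311+G(d,p) give for this saddle point and its minima? The single points come to a 30.8 kcal/mol barrier in electronic energy above the reactant at its lowest located minimum at M06-2X/6-311+G(d,p)//B3LYP-D3(BJ)/def2-SVP in the gas phase. With B3LYP-D3(BJ)/def2-SVP as the reference, M06-2X/6-311+G(d,p)//B3LYP-D3(BJ)/def2-SVP gives a barrier, counted from the reactant at its lowest located minimum, that is 3.7 kcal/mol higher, in electronic energy in the gas phase. For the step as a whole, the same single points yield a 5.2 kcal/mol reaction energy in electronic energy between the reactant and the product, each at its lowest located minimum at M06-2X/6-311+G(d,p)//B3LYP-D3(BJ)/def2-SVP in the gas phase.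

And PBE0-D3(BJ)/def2-TZVP? Its single points place the saddle point at a 29.4 kcal/mol barrier in electronic energy above the reactant at its lowest located minimum at PBE0-D3(BJ)/def2-TZVP//B3LYP-D3(BJ)/def2-SVP in the gas phase. The two ends of the step are separated by an 8.5 kcal/mol reaction energy in electronic energy between the reactant and the product, each at its lowest located minimum at PBE0-D3(BJ)/def2-TZVP//B3LYP-D3(BJ)/def2-SVP in the gas phase. With B3LYP-D3(BJ)/def2-SVP as the reference, PBE0-D3(BJ)/def2-TZVP//B3LYP-D3(BJ)/def2-SVP gives a barrier, counted from the reactant at its lowest located minimum, that is 2.3 kcal/mol higher, in electronic energy in the gas phase.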